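A forecast made from structures alone starts with what a drawing can offer and stops where the drawing stops. The forecaster in this case had the two molecules, the bonds that change, the level and the medium; it had no energy, no length and no orbital from the calculation.

The drawn step is `Clc1ccccc1[N:3]=[N+:9]=[N-:2].FC(F)(F)C[C:8]#[CH:5]>>FC(F)(F)C[c:8]1[n:2][n:9][n:3](-c2ccccc2Cl)[cH:5]1`. The step drawn here, read from left to right, is a 1,3-dipolar cycloaddition of an azide to an alkyne. Partner A is `[N-:2]=[N+:9]=[N:3]c1ccccc1Cl`, which bears N2, N3 and N9, and partner B is `[CH:5]#[C:8]CC(F)(F)F`, which bears C5 and C8. Read along the azide chain, N3 carries the chlorinated phenyl ring, N9 stands in the middle and N2 is the terminal atom. The chlorine is attached to the ring carbon next to the one bonded to N3. On the other side, C5 is the alkyne carbon that bears hydrogen, and C8 bears a methylene group joined to the trifluoromethyl group. Two bonds form in the step, N3-C5 and N2-C8. The product is a five-membered ring of three nitrogens and two carbons, with the chlorophenyl group on one nitrogen and the trifluoroethyl arm on one carbon.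

The forecaster judged both partners to be fairly unactivated. The trifluoromethyl group was expected to lower the alkyne's orbital energies only modestly, since it would act through induction from one carbon away. The ortho chlorine should likewise nudge reactivity up only slightly, through a somewhat more electrophilic terminal nitrogen and a twisted aryl ring. The forecaster concluded that neither substituent would bring the barrier down by much. For the lengths, the forecaster mistook N2 for the more nucleophilic terminus, which in an azide is the substituted nitrogen, here N3, and expected C8 to carry a small inductive activation. The forecaster reasoned that N2-C8 should be the more developed bond. It guessed that N3-C5 would be the longer of the two. Both distances were expected to stay far from final bond lengths, with the alkyne only partly bent. The forecaster inferred an early transition state from the strong exothermicity it expected for ring closure.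

The calculation now takes over, beginning with the shape of the path. The path has a single stage. The saddle point on that path has N3-C5 at 2.18 Å at the transition state, and the forecast of 2.30 Å for N3-C5 proved 0.12 Å too long, which counts as a hit. Next to it stands N2-C8 at 2.16 Å. The forecast of 2.15 Å for N2-C8 proved 0.01 Å too short, which counts as a hit. For scale, the optimised structures give N3-C5 at 1.36 Å at the product end of the path and N2-C8 at 1.37 Å.

By bond order is meant the Wiberg bond order in the IAO basis, at B3LYP-D3(BJ)/def2-SVP. At the saddle point the calculation has N3-C5 with a bond order of 0.28 at the transition state and N2-C8 with a bond order of 0.30. Within the partners themselves, the azide chain shows N9-N2 with a bond order of 2.13, and the alkyne shows C5-C8 with a bond order of 2.53. N3-C5 has made 22% of its change in bond order, and N2-C8 has made 23% of its change in bond order. The saddle point also carries a synchronicity of 0.99 at the transition state. On average the two forming bonds stand at 22% of their change in bond order at the transition state. As to the look of the saddle point, the blind forecast that the transition state would be early holds: the saddle point is early.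

The energies of the step come next. Energies are given in electronic energy at ωB97M-V/def2-TZVP//B3LYP-D3(BJ)/def2-SVP in the gas phase and a barrier is counted from the separated molecules, unless something else is named. Between the two ends of the step the calculation gives a reaction energy of -75.4 kcal/mol between the separate, relaxed molecules of the two sides, in electronic energy at ωB97M-V/def2-TZVP//B3LYP-D3(BJ)/def2-SVP in the gas phase.

Before the barrier itself, the frontier orbitals of the separate partners deserve a look. Partner A has the HOMO of partner A at -6.4 eV at B3LYP-D3(BJ)/def2-SVP and the LUMO of partner A at -1.3 eV at B3LYP-D3(BJ)/def2-SVP. Partner B has the HOMO of partner B at -7.9 eV at B3LYP-D3(BJ)/def2-SVP and the LUMO of partner B at 0.5 eV at B3LYP-D3(BJ)/def2-SVP. Pairing them across the two molecules gives a gap of 6.7 eV from the HOMO of partner B to the LUMO of partner A at B3LYP-D3(BJ)/def2-SVP and a gap of 6.9 eV from the HOMO of partner A to the LUMO of partner B at B3LYP-D3(BJ)/def2-SVP.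

The cost of reaching the saddle point can be split between the two partners and their contact. The electronic distortion energy of partner A at B3LYP-D3(BJ)/def2-SVP in the gas phase, 17.3 kcal/mol, is larger than that of partner B, 7.8 kcal/mol. The 17.3 kcal/mol of electronic energy to distort partner A, the 7.8 kcal/mol of electronic energy to distort partner B and the electronic interaction energy of -12.8 kcal/mol between them add up to the barrier of 12.3 kcal/mol in electronic energy above the separated molecules at B3LYP-D3(BJ)/def2-SVP in the gas phase.

A continuum medium around the molecules is the next thing to examine. The barrier, counted from the separated molecules, rises by 1.5 kcal/mol on the way from the gas phase into a conductor-like polarizable continuum model of acetonitrile, at B3LYP-D3(BJ)/def2-SVP, in electronic energy. The barrier, counted from the separated molecules, moves by 0.3 kcal/mol on the way from the gas phase into the SMD (solvation model based on density) continuum model of acetonitrile, at B3LYP-D3(BJ)/def2-SVP, in electronic energy: the two values count as about the same. The barrier, counted from the separated molecules, moves by 0.9 kcal/mol on the way from the gas phase into a conductor-like polarizable continuum model of toluene, at B3LYP-D3(BJ)/def2-SVP, in electronic energy: the two values count as about the same. The barrier, counted from the separated molecules, moves by 0.4 kcal/mol on the way from the gas phase into the SMD (solvation model based on density) continuum model of toluene, at B3LYP-D3(BJ)/def2-SVP, in electronic energy: the two values count as about the same.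

The remaining question is the choice of functional and basis set. On the geometries optimised at B3LYP-D3(BJ)/def2-SVP, the saddle point's and those of the minima on both sides, the barrier in electronic energy above the separated molecules in the gas phase comes to 12.3 kcal/mol at B3LYP-D3(BJ)/def2-SVP, 10.7 kcal/mol at B3LYP-D3(BJ)/6-31G(d), 15.1 kcal/mol at B3LYP-D3(BJ)/def2-TZVP, 17.0 kcal/mol at ωB97X-D/6-311+G(d,p) and 17.0 kcal/mol at ωB97M-V/def2-TZVP. The blind forecast of 25.0 kcal/mol for the barrier in electronic energy above the separated molecules at ωB97M-V/def2-TZVP//B3LYP-D3(BJ)/def2-SVP in the gas phase proved 8.0 kcal/mol too high.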